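How far has the new ring bond come when this step crosses its saddle point? Here is the reaction as drawn, with labels on the reacting atoms: `C/[N:1]=[CH:3]/[CH-:2][N+:9]#[C:7]c1ccccc1F>>C[n:1]1[cH:3][cH:2][n:9][c:7]1-c1ccccc1F`. The step drawn here, read from left to right, is a ring closure of a C-imidoyl nitrile ylide to an imidazole.

Read the left side with me. N1 carries a methyl group and is double-bonded to C3. C3 is joined to C2, which holds the formal negative charge. C2 is bonded to N9, which holds the formal positive charge, and N9 is triple-bonded to C7. What sits on C7? A benzene ring with a fluorine beside the point of attachment. Now the right side: a five-membered ring.

Which bonds have to change? One bond forms, C7-N1, joining the two ends of the chain. The bonds C2-C3, C3-N1 and C7-N9 change as well. So you have three questions to take along: how long is C7-N1 at the saddle point, how do the charges on its two atoms move, and how high is the climb?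

Go to the saddle point. The optimised structure has C7-N1 at 2.61 Å at the transition state. How much of a bond is that? The charges are IAO charges and the bond orders are of Wiberg's kind, in the IAO basis, at B3LYP-D3(BJ)/def2-SVP. The calculation finds a bond order of 0.17 for C7-N1 at the transition state, and C7-N1 has covered 8% of the way to its product bond order. In the same structure you read a bond order of 1.71 for C3-N1, a bond order of 1.22 for C2-C3 and a bond order of 2.18 for C7-N9.

What about the charges on the two atoms that are joining? You begin with C7 with a charge of 0.06 e at the reactant end of the path and N1 with a charge of -0.31 e. Then the saddle point has C7 with a charge of 0.19 e at the transition state and N1 with a charge of -0.34 e.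

Where does that place the saddle point on the path? The saddle point is early. The new bond finishes with C7-N1 at 1.38 Å at the product end of the path.

So how high is the climb? Energies are given in enthalpy at ωB97M-V/def2-TZVP//B3LYP-D3(BJ)/def2-SVP in the gas phase and a barrier is counted from the reactant at its lowest located minimum, unless something else is named. The calculation gives a barrier of 3.0 kcal/mol above the reactant at its lowest located minimum, in enthalpy at ωB97M-V/def2-TZVP//B3LYP-D3(BJ)/def2-SVP in the gas phase. And where does the step end? It closes with a reaction energy of -64.2 kcal/mol between the reactant and the product, each at its lowest located minimum, in enthalpy at ωB97M-V/def2-TZVP//B3LYP-D3(BJ)/def2-SVP in the gas phase.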